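`COC(OC)[N+:9](=[CH2:2])[B-:6](F)(F)[CH2:4]/[CH:7]=[CH:5]/C`

Six atoms make up the ring in which the bonds change: C2, N9, B6, C4, C7 and C5. The reaction as drawn is `COC(OC)[N+:9](=[CH2:2])[B-:6](F)(F)[CH2:4]/[CH:7]=[CH:5]/C>>COC(OC)[N:9]([CH2:2][C@H:5](C)[CH:7]=[CH2:4])[B:6](F)F`. Within that ring C5-C2 forms and C4-B6 breaks, C7-C4 rises to a double bond, C5-C7 drops to a single bond, and N9-C2 drops to a single bond. The step drawn here, read from left to right, is a transfer of the allyl group from boron to the imine carbon within the adduct of an allylborane with an imine, over a ring of six, giving an aminoborane. At the saddle point the ring of six is a boat.

What has to be known before anyone quotes a barrier for this step? Which kind of energy is meant? From which point on the path does the count begin? How many different numbers can one saddle point carry?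

A sceptic fixes the terms first: what follows is electronic energy at ωB97M-V/def2-TZVP on geometries from B3LYP-D3(BJ)/def2-SVP in the gas phase, with each barrier counted from the reactant at its lowest located minimum, wherever nothing else is named. Under those terms the step faces a 13.0 kcal/mol barrier above the reactant at its lowest located minimum, in electronic energy at ωB97M-V/def2-TZVP//B3LYP-D3(BJ)/def2-SVP in the gas phase.

What comes of adding zero-point energy? The count then stands at a 13.2 kcal/mol barrier above the reactant at its lowest located minimum, in electronic energy with zero-point energy at ωB97M-V/def2-TZVP//B3LYP-D3(BJ)/def2-SVP in the gas phase. Is that shift worth a comment? At B3LYP-D3(BJ)/def2-SVP in the gas phase, electronic energy with zero-point energy in place of electronic energy moves the barrier, counted from the reactant at its lowest located minimum, by 0.2 kcal/mol: the two values count as about the same.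

Next comes enthalpy. The enthalpy of activation is the difference in enthalpy between the transition state and the reactant, each taken as its electronic energy plus zero-point and thermal energy and the pressure-volume term. For this step the calculation finds a 12.4 kcal/mol barrier above the reactant at its lowest located minimum, in enthalpy at ωB97M-V/def2-TZVP//B3LYP-D3(BJ)/def2-SVP in the gas phase. At B3LYP-D3(BJ)/def2-SVP in the gas phase, enthalpy in place of electronic energy moves the barrier, counted from the reactant at its lowest located minimum, by 0.6 kcal/mol: the two values count as about the same.

Free energy brings two further choices, the treatment of low modes and the standard state. In the harmonic treatment the step has a 14.8 kcal/mol barrier above the reactant at its lowest located minimum, in free energy (harmonic, 1 atm) at ωB97M-V/def2-TZVP//B3LYP-D3(BJ)/def2-SVP in the gas phase at one standard state and a 14.8 kcal/mol barrier above the reactant at its lowest located minimum, in free energy (harmonic, 1 M) at ωB97M-V/def2-TZVP//B3LYP-D3(BJ)/def2-SVP in the gas phase at the other. With low modes after Grimme it has a 14.3 kcal/mol barrier above the reactant at its lowest located minimum, in free energy (low modes after Grimme, 1 atm) at ωB97M-V/def2-TZVP//B3LYP-D3(BJ)/def2-SVP in the gas phase and a 14.3 kcal/mol barrier above the reactant at its lowest located minimum, in free energy (low modes after Grimme, 1 M) at ωB97M-V/def2-TZVP//B3LYP-D3(BJ)/def2-SVP in the gas phase. And at the level that supplied the geometries, how far does each free energy stand from the electronic one? At B3LYP-D3(BJ)/def2-SVP in the gas phase, free energy (harmonic, 1 atm) in place of electronic energy raises the barrier, counted from the reactant at its lowest located minimum, by 1.8 kcal/mol, and at B3LYP-D3(BJ)/def2-SVP in the gas phase, free energy (low modes after Grimme, 1 atm) in place of electronic energy raises the barrier, counted from the reactant at its lowest located minimum, by 1.3 kcal/mol.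

Every barrier so far has shared its zero, the reactant at its lowest located minimum. Where else can a count begin? The minimum at the reactant end of the path is a starting point of its own, and from there the step has a 12.5 kcal/mol barrier above the minimum at the reactant end of the path, in electronic energy at ωB97M-V/def2-TZVP//B3LYP-D3(BJ)/def2-SVP in the gas phase.

Where, finally, does the step lead? The step has a -27.7 kcal/mol reaction energy between the minima at the two ends of the path, in electronic energy at ωB97M-V/def2-TZVP//B3LYP-D3(BJ)/def2-SVP in the gas phase. The path shows a -26.6 kcal/mol reaction energy between the minima at the two ends of the path, in electronic energy at B3LYP-D3(BJ)/def2-SVP in the gas phase.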